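Two bonds have to be made in `[CH:5]#[N+:3][NH-:6].COC[C:7](c1ccco1)=[O:8]>>COC[C@@:7]1(c2ccco2)[NH:6][N:3]=[CH:5][O:8]1`: C5-O8 and N6-C7. No bond is drawn as broken outright. O8-C7 drops to a single bond, and C5-N3, drawn triple on the left, is drawn double on the right. In the reactant `[CH:5]#[N+:3][NH-:6]`, C5 carries one hydrogen and is bound to N3 alone; N3 holds the positive formal charge, and N6, which bears the other hydrogen, holds the negative one. In `COC[C:7](=[O:8])c1ccco1`, C7 is the carbonyl carbon, double-bonded to O8, and it carries a furan ring and a methoxymethyl group.

The new bond C5-O8 joins one end of the chain C5, N3, N6 to the carbonyl oxygen, and the new bond N6-C7 joins the other end to the carbonyl carbon. This discussion concerns that one drawn pairing of ends. The product `COC[C@@:7]1(c2ccco2)[NH:6][N:3]=[CH:5][O:8]1` holds a five-membered ring. That ring runs from C7 through N6, N3 and C5 to O8 and back to C7, with three of its atoms from the chain and two from the carbonyl group. C7 is now bound to O8, N6, the furan ring and the methoxymethyl group, four different neighbours, and the drawing gives it one configuration.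

The step drawn here, read from left to right, is a 1,3-dipolar cycloaddition of a nitrile imine to a carbonyl group.

For all that comes next, energies are given in electronic energy at B3LYP-D3(BJ)/def2-SVP in the gas phase and a barrier is counted from the complex of the two partners, unless something else is named. Throughout, bond orders are Wiberg bond orders in the IAO basis.

Along the path, the atoms to watch are the pairs C5 and O8, N6 and C7. Once 24% of the stretch of the path in which the bonds change lies behind, the electronic energy at B3LYP-D3(BJ)/def2-SVP in the gas phase has come to 8.4 kcal/mol above the complex of the two partners; C5-O8 measures 2.26 Å (bond order 0.12), N6-C7 measures 2.34 Å (0.15).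

Where does the transition state lie? The transition state comes at 41% of the stretch of the path in which the bonds change.

How high does the climb go? The calculation finds a barrier of 10.4 kcal/mol above the complex of the two partners, in electronic energy at B3LYP-D3(BJ)/def2-SVP in the gas phase. Beside it stands a barrier of 11.1 kcal/mol above the complex of the two partners, in electronic energy at ωB97M-V/def2-TZVP//B3LYP-D3(BJ)/def2-SVP in the gas phase.

How far have the bond changes come at that saddle point? Judged by how far the bond changes have come at the transition state, 27% on average (under 40% early, over 60% late), the transition state is early; the per cent of the stretch says where it lies on the way, which is another measure. The path runs in one stage.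

The bonds to read once more are C5-O8 and N6-C7. Once 99% of the stretch of the path in which the bonds change lies behind, the electronic energy at B3LYP-D3(BJ)/def2-SVP in the gas phase has come to 33.7 kcal/mol below the complex of the two partners; C5-O8 measures 1.40 Å (bond order 1.00), N6-C7 measures 1.62 Å (0.88). From the point at 99% of that stretch the energy has 6.7 kcal/mol yet to fall to the minimum at the product end of the path. The step carries a -40.4 kcal/mol reaction energy between the minima at the two ends of the path, in electronic energy at B3LYP-D3(BJ)/def2-SVP in the gas phase.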